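Which bonds change when this ring gives up carbon dioxide, and what sits at each reacting atom?

Look at the step as drawn: `CCCc1ccc(-[c:2]2[n:6][s:8][c:9](=O)[o:4]2)cc1>>CCCc1ccc([C:2]#[N+:6][S-:8])cc1.O=[C:9]=[O:4]`. The step drawn here, read from left to right, is a loss of carbon dioxide from a 1,3,4-oxathiazol-2-one to a nitrile sulfide.

Start with the reactant, `CCCc1ccc(-[c:2]2[n:6][s:8][c:9](=O)[o:4]2)cc1`. Its heterocycle has five atoms, joined in the order C2, N6, S8, C9, O4 and back to C2. C2 carries the ring's single carbon substituent, a phenyl group, and that phenyl group bears a propyl chain at the position para to C2. The ring atom C2 is therefore bonded to a phenyl carbon, to N6 and to O4. N6 has two neighbours, C2 and S8, and carries nothing further. S8 stands between N6 and C9 and has no substituent either. C9 is a carbonyl carbon: it bears an exocyclic oxygen through a double bond and stands between S8 and O4. O4 links C9 to C2. None of the ring atoms carries a hydrogen, and the propyl chain is bonded to none of the labelled atoms.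

Two ring bonds break, C2-O4 and S8-C9. These two cuts divide the ring into two fragments: C2, N6 and S8 on one side, C9 and O4 on the other. No new connection forms between atoms that were apart. In the product `CCCc1ccc([C:2]#[N+:6][S-:8])cc1`, C2-N6 is drawn as a triple bond, N6 bears a formal positive charge, and S8 is a terminal atom with a formal negative charge. C2 keeps the phenyl group. C9-O4 rises to a double bond, and in `O=[C:9]=[O:4]` C9 bears two doubly bonded oxygens.

Counted from the reactant at its lowest located minimum: electronic energies, gas phase, geometries from B3LYP-D3(BJ)/def2-SVP throughout. This step's barrier reads 33.5 kcal/mol at B3LYP-D3(BJ)/def2-SVP and 32.8 kcal/mol at B3LYP-D3(BJ)/def2-TZVP, a move by -0.7 kcal/mol. Of its class 97 steps are computed alike: for them that move has a median of -0.6 kcal/mol, and eight of ten lie between -0.8 kcal/mol and -0.3 kcal/mol: this step lies inside that span. In eight of ten or more of these steps the class's median, added to the barrier at B3LYP-D3(BJ)/def2-SVP, gave the barrier at B3LYP-D3(BJ)/def2-TZVP to within 0.3 kcal/mol: on a next step of the class computed alike allow for that much. This step's own sum, 32.9 kcal/mol, misses its barrier at B3LYP-D3(BJ)/def2-TZVP by 0.1 kcal/mol: within the allowance. On the same geometries the more reliable ωB97M-V/def2-TZVP gives this step a barrier of 41.0 kcal/mol.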